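Which atoms of this step change their bonds, and what sits on them as drawn?

Take the two sides as they are drawn: `c1cc([C:5]#[N+:1][N-:7][CH:9]=[CH2:4])ccn1>>c1cc([C:5]2=[N:1][N:7]=[CH:9][CH2:4]2)ccn1`. The step drawn here, read from left to right, is a 1,5-electrocyclisation of an N-vinyl nitrile imine.

Start with the groups at the reacting atoms. C5 carries a pyridine ring, attached through the ring carbon para to the ring nitrogen. C4 is the methylene end of the vinyl group and bears two hydrogens. Its neighbour C9 bears one hydrogen and is bonded to N7.

The left side is an open chain. C5 is triply bonded to N1, which carries a formal positive charge. N1 is bonded to N7, which carries a formal negative charge.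

The right side is a neutral five-membered ring of C5, N1, N7, C9 and C4. Both formal charges are gone, and C4 is a ring methylene between C5 and C9.

The new bond on the product side is C5-C4, and it is the one bond that forms. No atom leaves the molecule. C5-N1 drops to a double bond. C9-C4 drops to a single bond. N7-C9 rises to a double bond.

A reaction energy is the difference between the reactant and the product, each at its lowest located minimum; one set of geometries, optimised at B3LYP-D3(BJ)/def2-SVP, serves both levels; all energies are electronic energies in the gas phase. The reaction energy of this step is -43.7 kcal/mol at M06-2X/def2-TZVP, -50.1 kcal/mol at ωB97M-V/def2-TZVP: the reaction energy shifts by -6.4 kcal/mol. Within the class, over 133 counted steps, the shift has a median of -5.8 kcal/mol, eight of ten from -6.5 kcal/mol to -5.1 kcal/mol; among those counted, this step lies inside that span. Given a further step of the class, take 5.8 kcal/mol off its reaction energy at M06-2X/def2-TZVP to estimate the one at ωB97M-V/def2-TZVP, allowing 0.7 kcal/mol, as far as that span reaches from the median; the margin is on the shift between the two levels alone, not on how accurate either level is. This step by the rule: -43.7 kcal/mol less 5.8 kcal/mol comes to -49.5 kcal/mol, against -50.1 kcal/mol at ωB97M-V/def2-TZVP; the difference, 0.6 kcal/mol, is inside the margin.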